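`C/[CH:1]=[N:2]/[C@:5](C)(O)[NH:4]C`

A: Read the drawing. C5 carries a methyl group, a hydroxyl group, N4 and N2. N4 carries a methyl group and a hydrogen. C1 carries a methyl group and a hydrogen, and it is doubly bonded to N2. The reaction is `C/[CH:1]=[N:2]/[C@:5](C)(O)[NH:4]C>>C[C@@H:1](/[N:2]=[C:5](/C)O)[NH:4]C`.

B: So the methylamino group moves from C5 to C1. Which bonds change?

A: N4-C1 forms and C5-N4 breaks. C1-N2 drops to a single bond, and C5-N2 rises to a double bond. At the transition state the reacting atoms form a ring of four atoms: N4, C5, N2 and C1.

B: What would one expect from these structures alone?

A: The forecaster argued that a four-centre shift gets no help from orbital symmetry. It reasoned that the hydroxyl group on C5 and the lone pair on N4 would lower the barrier from the worst case.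

B: And the sequence of the bonds?

A: The forecaster reasoned that the hydroxyl group would stabilise charge at C5, so loosening of C5-N4 should run ahead of formation of N4-C1.

B: And the place of the transition state?

A: The forecaster reasoned that a double bond traded for a double bond should leave the reaction close to thermoneutral, so the transition state should sit midway along the path. It concluded that a four-centre bridge would leave no room for an intermediate, so the path should run in one stage.

B: Now the path. Which atoms do we watch?

A: Watch N4, with its bonds to C1 and C5. Unless something else is named, an energy here is an electronic energy at B3LYP-D3(BJ)/def2-SVP in the gas phase, and a barrier is counted from the minimum at the reactant end of the path. The bond orders are of Wiberg's kind, in the IAO basis. 25% into the stretch of the path in which the bonds change, the electronic energy at B3LYP-D3(BJ)/def2-SVP in the gas phase stands at 47.9 kcal/mol above the minimum at the reactant end of the path; N4-C1 is 2.02 Å long (bond order 0.31), C5-N4 is 1.55 Å long (0.87).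

B: How high is the transition state?

A: The calculation arrives at a barrier in electronic energy above the minimum at the reactant end of the path at B3LYP-D3(BJ)/def2-SVP in the gas phase that comes to 51.1 kcal/mol. Beside it stands a barrier in electronic energy above the minimum at the reactant end of the path at ωB97M-V/def2-TZVP//B3LYP-D3(BJ)/def2-SVP in the gas phase that comes to 50.1 kcal/mol. The blind forecast of 36.0 kcal/mol for the barrier in electronic energy above the minimum at the reactant end of the path at B3LYP-D3(BJ)/def2-SVP in the gas phase was 15.1 kcal/mol too low.

B: Where does the transition state lie?

A: The transition state lies at 38% of the stretch of the path in which the bonds change. As to its place, the blind forecast that the transition state would be central holds: judged by how far the bond changes have come, the transition state is central.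

B: Do N4-C1 and C5-N4 change together or one after the other?

A: The forecast that C5-N4 would change before N4-C1 along the path does not hold: along the path C5-N4 lags behind N4-C1. N4-C1 is half changed at 33% of the stretch of the path in which the bonds change, and C5-N4 is half changed at 78% of that stretch. Over the whole course, the blind forecast that the path would run in one stage does not hold: the path runs in two stages through a single transition state, with no minimum between them.

B: What does C5-N4 look like further on?

A: 76% into the stretch of the path in which the bonds change, the electronic energy at B3LYP-D3(BJ)/def2-SVP in the gas phase stands at 47.0 kcal/mol above the minimum at the reactant end of the path; N4-C1 is 1.54 Å long (bond order 0.88), C5-N4 is 1.79 Å long (0.54). The point at 76% of that stretch is not the path's end: its energy stands 58.2 kcal/mol above the minimum at the product end of the path. The calculation gives a reaction energy in electronic energy between the minima at the two ends of the path at B3LYP-D3(BJ)/def2-SVP in the gas phase that comes to -11.2 kcal/mol. At this level and between these minima, the reaction runs further downhill than the forecaster's guess of close to thermoneutral.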